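`CC[C:2]#[N+:6][O-:4].C/[CH:1]=[N:5]/C`

You need two new bonds here, C2-N5 and O4-C1, and the drawing shows them: `CC[C:2]#[N+:6][O-:4].C/[CH:1]=[N:5]/C>>CC[C:2]1=[N:6][O:4][C@@H:1](C)[N:5]1C`. As drawn, from left to right, this step is a 1,3-dipolar cycloaddition of a nitrile oxide to an imine. Partner A is `CC[C:2]#[N+:6][O-:4]`, which bears C2, O4 and N6, and partner B is `C/[CH:1]=[N:5]/C`, which bears C1 and N5. Nothing is drawn as breaking outright: C2-N6 goes from triple to double and N5-C1 drops to a single bond. What sits on the reacting atoms? An ethyl group on C2, a methyl group on C1 and a methyl group on N5. C2, N6, O4, C1 and N5 end up in a ring of five atoms.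

So what is open? Do both new bonds grow along one path, and how far has each got at the saddle point? Which partner gives electrons? What does bending each partner cost, and how high is the barrier?

Take the geometry. The optimised structure has 2.02 Å for C2-N5 and 2.43 Å for O4-C1 at the transition state. The ring ends with C2-N5 at 1.39 Å at the product end of the path and O4-C1 at 1.42 Å.

How is the path built? The bond orders are of Wiberg's kind, in the IAO basis and the charges are IAO charges, at B3LYP-D3(BJ)/def2-SVP. The path has a single stage, and along the path C2-N5 changes before O4-C1. The bond order of O4-C1 at the transition state, 0.17, is smaller than that of C2-N5, 0.33. C2-N5 has made 30% of its change in bond order at the transition state, and O4-C1 has made 18% of its change in bond order. The saddle point is early, and the two forming bonds have made 24% of their change in bond order on average at the transition state. And the old bonds? The saddle point has a C2-N6 bond order of 2.10 and an N5-C1 bond order of 1.69. N6-O4, drawn single on both sides, shows an N6-O4 bond order of 1.34.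

Which partner gives electrons? Partner B has given up 0.09 e of charge at the transition state, and partner A has taken up 0.09 e of charge at the transition state.

What does it cost to bend each partner into shape? Now we need energies, and unless something else is named, barriers are counted from the separated molecules and given in free energy (harmonic, 1 M), in the gas phase, at ωB97M-V/def2-TZVP//B3LYP-D3(BJ)/def2-SVP. The electronic distortion energy of partner B at B3LYP-D3(BJ)/def2-SVP in the gas phase, 2.7 kcal/mol, is smaller than that of partner A, 20.6 kcal/mol. Set against that stands an electronic interaction energy of -16.8 kcal/mol between the two distorted partners at the transition state at B3LYP-D3(BJ)/def2-SVP in the gas phase.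

How high is the barrier, then? The calculation gives a barrier of 21.2 kcal/mol at ωB97M-V/def2-TZVP//B3LYP-D3(BJ)/def2-SVP in the gas phase, in free energy (harmonic, 1 M), above the separated molecules. Where does the step end? The computed end point is a reaction energy of -30.2 kcal/mol at ωB97M-V/def2-TZVP//B3LYP-D3(BJ)/def2-SVP in the gas phase, in free energy (harmonic, 1 M), between the separate, relaxed molecules of the two sides.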